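Question: along what path does the step `COC(=O)[C:8]1=[C:3](F)[C@@H:7]2CC[C@H:9]1[C:4]2=[O:5]>>COC(=O)[C:8]1=[CH:9]CC[CH:7]=[C:3]1F.[C-:4]#[O+:5]` run, how high is its barrier, and where does its transition state lie?

Answer. The ester group sits on C8 and the fluorine on C3, and these two carbons share the drawn double bond. C3 is bonded to C7 and C8 to C9, and C7 and C9 each carry one hydrogen. Both C7 and C9 are also bonded to the carbonyl carbon C4, which carries O5. A chain of two methylene groups links C7 and C9 as well, so the reactant is a bridged bicycle with C4 as a one-atom bridge.

The step drawn here, read from left to right, is a cheletropic loss of carbon monoxide from a cyclic ketone to a diene.

The two sides of the arrow give the bond changes. Two bonds break, C7-C4 and C9-C4. C4 and O5 leave as carbon monoxide, and the drawn carbon-oxygen double bond becomes the triple bond of that molecule. C7-C3 rises to a double bond and C8-C9 rises to a double bond, while C3-C8 drops to a single bond. The ring that remains in the product has six atoms.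

The forecaster reasoned that the loss of the bicyclic framework should supply a strong driving force. It argued that the conjugated diene and the departing small molecule should add to that drive. The forecaster therefore expected an easy step and a barrier to match. The forecaster also expected the two breaking bonds to be unequal. It reasoned that the ester group on C8 should pull electron density toward itself. It inferred that C9 should best accept the electron pair left behind at that end, which is probably mistaken, since a pair on C7 would be conjugated with the ester and a pair on C9 would not. The fluorine on C3 should hold electron density on its own side, and, on that same probably mistaken view, C7 should be less willing to take on negative character. The forecaster concluded that C9-C4 should lengthen earlier and that C7-C4 should follow later. It pictured this as one concerted passage over a single transition state. The forecaster assumed a strongly exothermic step with a product diene much lower in energy than the ketone. It concluded that the transition state should then resemble the reactant and be early.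

How high is the barrier, where does the transition state lie, and do the breaking bonds change together or one after the other? The path itself has to answer this.

The level is B3LYP-D3(BJ)/def2-SVP in the gas phase and the energies are given in electronic energy, unless something else is named; a barrier is counted from the minimum at the reactant end of the path. Charges are IAO charges and bond orders are Wiberg bond orders in the IAO basis.

The atoms to look at on the climb are C4 and its two neighbours C7 and C9, and the measure is the length and bond order of C7-C4 and C9-C4. At 26% of the stretch of the path in which the bonds change the electronic energy at B3LYP-D3(BJ)/def2-SVP in the gas phase is 21.8 kcal/mol above the minimum at the reactant end of the path, with C7-C4 at 2.03 Å (bond order 0.58), C9-C4 at 1.62 Å (0.87).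

Where does the transition state lie? The transition state lies at 55% of the stretch of the path in which the bonds change. What do the two bonds to C4 look like at that point? At 55% of the stretch of the path in which the bonds change the electronic energy at B3LYP-D3(BJ)/def2-SVP in the gas phase is 33.8 kcal/mol above the minimum at the reactant end of the path, with C7-C4 at 2.31 Å (bond order 0.28), C9-C4 at 1.97 Å (0.47). On the place of the saddle point, the blind forecast that the transition state would be early does not hold: judged by how far the bond changes have come, the transition state is central.

Next comes the height of the pass. The climb comes out as a 33.8 kcal/mol barrier in electronic energy above the minimum at the reactant end of the path at B3LYP-D3(BJ)/def2-SVP in the gas phase. Beside it stands a 36.7 kcal/mol barrier in electronic energy above the minimum at the reactant end of the path at ωB97M-V/def2-TZVP//B3LYP-D3(BJ)/def2-SVP in the gas phase. The blind forecast of 28.0 kcal/mol for the barrier in electronic energy above the minimum at the reactant end of the path at B3LYP-D3(BJ)/def2-SVP in the gas phase came out 5.8 kcal/mol too low.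

Do the breaking bonds change together or one after the other? C7-C4 reaches half of its change at 39% of the stretch of the path in which the bonds change, and C9-C4 reaches half of its change at 55% of that stretch. C7-C4 is further along than C9-C4 at the transition state. Turning to the sequence of the two breaks, the blind forecast that C9-C4 would change before C7-C4 along the path has the numbers leaning against it: they put C7-C4 ahead, though not by enough on every measure for a firm call. The forecast that the path would run in one stage holds: the path runs in one stage.

Past the saddle point, the two bonds to C4 remain the thing to look at. At 76% of the stretch of the path in which the bonds change the electronic energy at B3LYP-D3(BJ)/def2-SVP in the gas phase is 28.0 kcal/mol above the minimum at the reactant end of the path, with C7-C4 at 2.51 Å (bond order 0.12), C9-C4 at 2.26 Å (0.19).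

At 76% of that stretch the path is not yet at its end: the energy there lies 20.2 kcal/mol above the minimum at the product end of the path.

The calculation gives a reaction energy in electronic energy between the minima at the two ends of the path at B3LYP-D3(BJ)/def2-SVP in the gas phase that comes to 7.8 kcal/mol. The forecaster's guess of a strongly exothermic step does not hold at this level: the step is uphill in electronic energy.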